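`Br[C:8]#[N+:9][O-:2].C=CC(=O)OC[CH:3]=[CH2:5]`

Two new bonds have to be made: C8-C3 forms and O2-C5 forms. They join `Br[C:8]#[N+:9][O-:2]` to one alkene of `C=CC(=O)OC[CH:3]=[CH2:5]`. In the drawn structures the triple bond C8-N9 drops to a double bond and the double bond C3-C5 drops to a single bond. No bond is broken outright. The product `C=CC(=O)OC[C@H:3]1[C:8](Br)=[N:9][O:2][CH2:5]1` holds a ring of five atoms, made of O2, N9, C8, C3 and C5. At the transition state the reacting atoms form a ring of five atoms as well. The ester chain with its acrylate end is drawn unchanged on both sides of the arrow.

There is one saddle point, yet its height can be quoted in several ways. How high is it in bare electronic energy? What does each further kind of energy do to that height? And from which starting point is the climb counted?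

A convention comes first: unless something else is named, an energy here is an electronic energy at ωB97M-V/def2-TZVP on geometries from B3LYP-D3(BJ)/def2-SVP in the gas phase, and a barrier is counted from the separated molecules. On that footing the calculation finds a 9.7 kcal/mol barrier in electronic energy above the separated molecules at ωB97M-V/def2-TZVP//B3LYP-D3(BJ)/def2-SVP in the gas phase. Next in the sequence of energy kinds stands a 10.6 kcal/mol barrier in electronic energy with zero-point energy above the separated molecules at ωB97M-V/def2-TZVP//B3LYP-D3(BJ)/def2-SVP in the gas phase. The thermal terms then lead to a 9.7 kcal/mol barrier in enthalpy above the separated molecules at ωB97M-V/def2-TZVP//B3LYP-D3(BJ)/def2-SVP in the gas phase. The free energy is the next kind to ask about, and here the computed value is a 23.2 kcal/mol barrier in free energy (harmonic, 1 atm) above the separated molecules at ωB97M-V/def2-TZVP//B3LYP-D3(BJ)/def2-SVP in the gas phase. With another handling of the soft vibrations the same saddle point shows a 23.3 kcal/mol barrier in free energy (low modes after Grimme, 1 atm) above the separated molecules at ωB97M-V/def2-TZVP//B3LYP-D3(BJ)/def2-SVP in the gas phase.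

A free energy also carries a standard state. The standard state of a free energy for dissolved species is a fixed reference concentration of one mole per litre for every species, in place of the reference pressure used for a gas. Quoted in that state, the step has a 21.3 kcal/mol barrier in free energy (harmonic, 1 M) above the separated molecules at ωB97M-V/def2-TZVP//B3LYP-D3(BJ)/def2-SVP in the gas phase. The treatment of the soft vibrations in the same state yields a 21.4 kcal/mol barrier in free energy (low modes after Grimme, 1 M) above the separated molecules at ωB97M-V/def2-TZVP//B3LYP-D3(BJ)/def2-SVP in the gas phase.

The starting point of the count remains. The two partners can meet in a complex ahead of the saddle point, and this complex is a zero of its own. From it the climb comes out as a 15.6 kcal/mol barrier in electronic energy above the complex of the two partners at ωB97M-V/def2-TZVP//B3LYP-D3(BJ)/def2-SVP in the gas phase. The free energy from the same zero is an 18.8 kcal/mol barrier in free energy (harmonic, 1 atm) above the complex of the two partners at ωB97M-V/def2-TZVP//B3LYP-D3(BJ)/def2-SVP in the gas phase. How far apart do the two zeros lie on the surface that supplied the geometries? There, counted from the complex of the two partners the barrier in electronic energy at B3LYP-D3(BJ)/def2-SVP in the gas phase is 7.8 kcal/mol higher than counted from the separated molecules. One caution: in a basis of this size each partner borrows the other's basis functions once the two are close, which lowers the complex and the transition state by a few kcal/mol against the separated molecules (basis-set superposition).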